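Student: What has to happen to the bonds in `CO[C:1](=[CH2:3])[CH-:7][N+:9]#[C:8]c1ccc(Br)cc1>>CO[C:1]1=[CH:7][N:9]=[C:8](c2ccc(Br)cc2)[CH2:3]1`, and how high is the climb?

Tutor: Start with C8-C3, the one bond that forms. As drawn, no bond breaks, but others must shift. C1-C3 drops to a single bond and C7-C1 rises to a double bond. C8-N9 is drawn triple on the left and double on the right. The product holds a new five-membered ring.

As drawn, from left to right, this step is a 1,5-electrocyclisation of a C-vinyl nitrile ylide.

Now look at what sits on the reacting atoms. C3 is a methylene end, C1 carries the methoxy group and C8 carries the bromophenyl ring. The drawing puts a negative formal charge on C7 and a positive one on N9. That leaves three questions for you to keep in mind. How far has C8-C3 closed at the saddle point? Where do the neighbouring bonds stand there? Does charge shift on the two carbons that join?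

By bond order is meant the Wiberg bond order in the IAO basis, by charge the IAO charge, at B3LYP-D3(BJ)/def2-SVP. The saddle point has C8-C3 measuring 2.43 Å at the transition state, and the finished ring has C8-C3 measuring 1.52 Å at the product end of the path. In bond order, the same structure shows a C8-C3 bond order of 0.30 at the transition state, and C8-C3 stands at 25% of its change in bond order. Around the forming ring, the calculation finds a C7-C1 bond order of 1.24, a C1-C3 bond order of 1.49 and a C8-N9 bond order of 1.84. The link between C7 and N9 shows a C7-N9 bond order of 1.43. The saddle point is early. The path runs in one stage.

On the aryl-bearing carbon, the computed values are a charge of -0.05 e on C8 at the reactant end of the path and a charge of 0.03 e on C8 at the transition state. The methylene end has a charge of -0.42 e on C3 at the reactant end of the path and a charge of -0.42 e on C3 at the transition state.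

Now for the climb you asked about. Unless something else is named, an energy here is a free energy (low modes after Grimme, 1 atm) at M06-2X/def2-TZVP on geometries from B3LYP-D3(BJ)/def2-SVP in the gas phase and a barrier is counted from the reactant at its lowest located minimum. The step costs a barrier of 14.5 kcal/mol at M06-2X/def2-TZVP//B3LYP-D3(BJ)/def2-SVP in the gas phase, in free energy (low modes after Grimme, 1 atm), above the reactant at its lowest located minimum.

Does a surrounding continuum shift that picture? The barrier, counted from the reactant at its lowest located minimum, moves by 0.3 kcal/mol on the way from the gas phase into the SMD (solvation model based on density) continuum model of acetonitrile, at B3LYP-D3(BJ)/def2-SVP, in electronic energy: the two values count as about the same.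

And where does the step end? The path finishes with a -42.8 kcal/mol reaction energy at M06-2X/def2-TZVP//B3LYP-D3(BJ)/def2-SVP in the gas phase, in free energy (low modes after Grimme, 1 atm), between the reactant and the product, each at its lowest located minimum.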